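On seeing the structures, the forecaster thought of a bimolecular elimination in the anti shape. As drawn, `C[O-:4].C[CH:1](C)[CH2:9][Br:7]>>C[OH:4].C[C:1](C)=[CH2:9].[Br-:7]` pairs an anionic oxygen base with a primary alkyl bromide. O4-H1 forms, H1-C1 breaks and C9-Br7 breaks, and the products are an alcohol, an alkene and a free bromide ion. For the naming, partner A is `C[O-:4]`, which bears O4, and partner B is `C[CH:1](C)[CH2:9][Br:7]`, which bears C1, H1, Br7 and C9. C1 carries two methyl groups and the hydrogen H1; C9 is a methylene carbon that bears Br7.

The forecaster reasoned that a hydrogen on a carbon with two methyl groups would be a little harder to remove. It also reasoned that the same methyl groups would support the partly formed double bond. The forecaster judged that bromide would leave a primary carbon easily, so that the transition state should not be strongly carbanion-like. From this it expected the proton to be roughly midway in its transfer, with the bond from H1 to carbon clearly stretched and the bond from H1 to oxygen still long, and it expected a central transition state. On the energy, the forecaster argued that the continuum medium would stabilise the localised charge of the free base more than the dispersed charge at the saddle point, and that this should push the barrier above what a picture without a medium would suggest.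

The calculation can be taken up with the geometry of the saddle point. The optimised structure has an angle O4-H1-C1 of 177° at the transition state and an angle H1-C1-C9-Br7 of 179° at the transition state, which is the anti shape. As to the course of the reaction, the path runs in one stage, and along the path H1-C1 and O4-H1 change together.

The proton transfer is described by two distances. On the oxygen side the saddle point shows an O4-H1 distance of 1.52 Å at the transition state, against an O4-H1 distance of 0.97 Å at the product end of the path. For this length, the blind forecast of 1.25 Å for O4-H1 at the transition state came out 0.27 Å too short. On the carbon side the minimum has an H1-C1 distance of 1.11 Å at the reactant end of the path, and the saddle point has an H1-C1 distance of 1.21 Å at the transition state. The forecast of 1.35 Å for H1-C1 came out 0.14 Å too long, which counts as a hit. The bond to the leaving group is found with a C9-Br7 distance of 2.02 Å at the reactant end of the path and with a C9-Br7 distance of 2.33 Å at the transition state.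

How far each bond has come is a matter of bond orders, and a convention is needed: charges are IAO charges and bond orders are Wiberg bond orders in the IAO basis, at B3LYP-D3(BJ)/ma-def2-SVP (with p functions on hydrogen). In these terms O4-H1 has made 24% of its change in bond order at the transition state, and H1-C1 has made 28% of its change in bond order. For the third bond, C9-Br7 has made 38% of its change in bond order. The calculation also finds that the three forming and breaking bonds have made 30% of their change in bond order on average, with a synchronicity of 0.87 at the transition state. The bond between the two carbons appears as C1-C9 with a bond order of 1.21 at the transition state. Where the saddle point lies on the path: the blind forecast that the transition state would be central does not hold: the saddle point is early.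

The charges describe the same structure from another side. Br7 carries a charge of -0.19 e on Br7 at the reactant end of the path and a charge of -0.52 e on Br7 at the transition state. O4 carries a charge of -0.97 e on O4 at the reactant end of the path and a charge of -0.82 e on O4 at the transition state. Between the two molecules, partner A has given up 0.26 e of charge at the transition state.

The energies come next, and their convention is stated once: what follows is electronic energy at ωB97M-V/def2-TZVP on geometries from B3LYP-D3(BJ)/ma-def2-SVP (with p functions on hydrogen) in a conductor-like polarizable continuum model of acetonitrile wherever nothing else is named, with each barrier counted from the complex of the two partners; the geometries were optimised in that medium too. The step as a whole has a -44.0 kcal/mol reaction energy in electronic energy between the minima at the two ends of the path at ωB97M-V/def2-TZVP//B3LYP-D3(BJ)/ma-def2-SVP (with p functions on hydrogen) in a conductor-like polarizable continuum model of acetonitrile. The dependence on the medium is given for the separated molecules as the starting point: going from the gas phase to a conductor-like polarizable continuum model of acetonitrile at B3LYP-D3(BJ)/ma-def2-SVP (with p functions on hydrogen), both on the geometries optimised in a conductor-like polarizable continuum model of acetonitrile, in electronic energy, raises the barrier, counted from the separated molecules, by 24.9 kcal/mol. What is shown for the dependence on the functional is a set of single points on fixed structures: keeping the structures of the saddle point and of the minima on both sides as B3LYP-D3(BJ)/ma-def2-SVP (with p functions on hydrogen) gave them, the barrier in electronic energy above the complex of the two partners in a conductor-like polarizable continuum model of acetonitrile is 4.1 kcal/mol at B3LYP-D3(BJ)/ma-def2-SVP (with p functions on hydrogen), 3.4 kcal/mol at B3LYP-D3(BJ)/def2-TZVP, 7.3 kcal/mol at M06-2X/def2-TZVP, 7.9 kcal/mol at ωB97X-D/def2-TZVP and 8.3 kcal/mol at ωB97M-V/def2-TZVP. On the height of the barrier, the blind forecast of 20.0 kcal/mol for the barrier in electronic energy above the complex of the two partners at ωB97M-V/def2-TZVP//B3LYP-D3(BJ)/ma-def2-SVP (with p functions on hydrogen) in a conductor-like polarizable continuum model of acetonitrile came out 11.7 kcal/mol too high.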